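Question: what does "the barrier" mean for the addition of `COC(=O)[C:2](=[N+:7]=[N-:9])C(C)=O` to `C[C:1]#[C:3]Br`, and from where is it counted?

Start with the groups on the reacting atoms. C2 of the diazo compound bears a methyl ester group and an acetyl group and is joined to N7, which is joined to the terminal N9. In the alkyne, C1 bears a methyl group and C3 bears the bromine. C2-C1 forms and N9-C3 forms, so a ring closes, giving `COC(=O)[C@@]1(C(C)=O)N=NC(Br)=C1C`. The reacting atoms make a ring of five at the transition state.

The forecaster reasoned that the two carbonyl groups on C2 pull electron density away and make the dipole a poor nucleophile. It reasoned that the bromine should help the alkyne only somewhat, so that neither partner would be strongly activated for the other. An ordinary cycloaddition barrier was therefore expected, with some extra cost for the loss of conjugation at C2. For the reaction energy the forecaster argued that turning two pi bonds into two sigma bonds should release much energy, but that the stabilised diazo reactant and the quaternary ring carbon would reduce the release.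

A convention comes before any energy: what follows is electronic energy at ωB97M-V/def2-TZVP on geometries from B3LYP-D3(BJ)/def2-SVP in the gas phase wherever nothing else is named, with each barrier counted from the separated molecules. For the saddle point the calculation gives a barrier of 26.5 kcal/mol in electronic energy above the separated molecules at ωB97M-V/def2-TZVP//B3LYP-D3(BJ)/def2-SVP in the gas phase. The blind forecast of 22.0 kcal/mol for the barrier in electronic energy above the separated molecules at ωB97M-V/def2-TZVP//B3LYP-D3(BJ)/def2-SVP in the gas phase came out 4.5 kcal/mol too low. On the energy of the ring closure, the blind forecast of -33.0 kcal/mol for the reaction energy in electronic energy between the separate, relaxed molecules of the two sides at ωB97M-V/def2-TZVP//B3LYP-D3(BJ)/def2-SVP in the gas phase came out 11.6 kcal/mol too high.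

Now the kind of energy. With vibrations at rest included, going from electronic energy to electronic energy with zero-point energy at B3LYP-D3(BJ)/def2-SVP in the gas phase moves the barrier, counted from the separated molecules, by 0.4 kcal/mol, which counts as about the same. The enthalpy of activation is the heat content of the transition state minus that of the starting point, thermal energy included. For this step, going from electronic energy to enthalpy at B3LYP-D3(BJ)/def2-SVP in the gas phase moves the barrier, counted from the separated molecules, by 0.2 kcal/mol, which counts as about the same. As for free energy, going from electronic energy to free energy (harmonic, 1 atm) at B3LYP-D3(BJ)/def2-SVP in the gas phase raises the barrier, counted from the separated molecules, by 11.0 kcal/mol. With the low modes treated separately and the other standard state, the climb comes out as a barrier of 37.2 kcal/mol in free energy (low modes after Grimme, 1 M) above the separated molecules at ωB97M-V/def2-TZVP//B3LYP-D3(BJ)/def2-SVP in the gas phase.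

Finally the starting point of the count. Taking the two partners already in contact, one finds a barrier of 28.0 kcal/mol in electronic energy above the complex of the two partners at ωB97M-V/def2-TZVP//B3LYP-D3(BJ)/def2-SVP in the gas phase.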